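Question: which bonds does this step change, and what margin belongs on a further step of its class? In the reactant, `CC[C:7](=[O:8])[N:5](C)[SiH:2](C)C`, the amide nitrogen N5 carries a methyl group and a dimethylsilyl group, whose silicon Si2 bears one hydrogen and two methyl groups; next to N5 stands the carbonyl carbon C7, which carries an ethyl group and the doubly bonded oxygen O8. The product, `CC/[C:7]([O:8][SiH:2](C)C)=[N:5]\C`, is a silyl imidate. The two molecules are isomers, and neither carries a formal charge. As drawn, from left to right, this step is a 1,3-shift of a silyl group from nitrogen to oxygen. On the product side Si2-O8 is the new bond, and O8 has two single bonds, to Si2 and to C7. Si2-N5 breaks and is gone from the product. N5-C7, drawn single in the reactant, rises to a double bond. C7-O8 drops to a single bond. Electronic energies in the gas phase are used throughout; a reaction energy is the difference between the reactant and the product, each at its lowest located minimum; both levels are run on one set of geometries, from B3LYP-D3(BJ)/def2-SVP. At M06-2X/def2-TZVP this step's reaction energy is 3.9 kcal/mol; at ωB97M-V/def2-TZVP it is 4.6 kcal/mol: a shift of +0.7 kcal/mol. In this class, with 198 steps counted, shifts run from +0.5 kcal/mol to +1.4 kcal/mol in eight cases of ten, with a median of +0.9 kcal/mol; this step is among those counted and lies inside that span. For a further step of this class, add 0.9 kcal/mol to the value at M06-2X/def2-TZVP, and the result estimates its reaction energy at ωB97M-V/def2-TZVP, give or take 0.5 kcal/mol, as far as that span reaches from the median; it is the shift's spread that the margin measures: how near either level comes to the true value is another matter. Worked on this step, 3.9 kcal/mol plus 0.9 kcal/mol makes 4.8 kcal/mol; at ωB97M-V/def2-TZVP the calculation gives 4.6 kcal/mol; the difference, 0.2 kcal/mol, is inside the margin.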